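Start with what the drawing settles, and with nothing else: `CC[C:6]1=[CH:7][CH:9]=[C:10](C)[CH2:11][CH2:3]1.Cl[C:2]#[CH:8]>>CC[c:6]1[cH:7][cH:9][c:10](C)[cH:11][cH:3]1.Cl[CH:2]=[CH2:8]`. On the left stands a six-membered carbon ring with two substituents, an ethyl group and a methyl group. The ethyl group sits on C6 and the methyl group on C10. C3 lies next to C6, C11 lies next to C10, and C3 and C11 are bonded to each other. The partner carries chlorine on C2 and a hydrogen on C8. The bond C3-H3 breaks and H3-C2 forms; H11-C11 breaks and H11-C8 forms. Within the ring, C11-C3 gains double-bond character; in the partner, C2-C8 drops from a triple to a double bond.

The step drawn here, read from left to right, is a transfer of two hydrogens from a cyclohexadiene to an alkyne, drawn as one step.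

What has to be known about this step? How high is the saddle point between its two ends? From which starting point is that height counted? Does the number stay the same when the method changes? And where does the step end?

Any height needs a convention: what follows is electronic energy at ωB97M-V/def2-TZVP on geometries from B3LYP-D3(BJ)/def2-SVP in the gas phase, with each barrier counted from the separated molecules, wherever nothing else is named. For the saddle point the calculation finds a barrier of 32.5 kcal/mol above the separated molecules, in electronic energy at ωB97M-V/def2-TZVP//B3LYP-D3(BJ)/def2-SVP in the gas phase.

A sceptic asks next whether the separated molecules are the right start. The two partners also form a complex, and that complex offers a second zero. The same saddle point then carries a barrier of 35.7 kcal/mol above the complex of the two partners, in electronic energy at ωB97M-V/def2-TZVP//B3LYP-D3(BJ)/def2-SVP in the gas phase.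

How far apart do the two zeros lie with the method that produced the structures? Counted from the complex of the two partners the barrier in electronic energy at B3LYP-D3(BJ)/def2-SVP in the gas phase is 5.0 kcal/mol higher than counted from the separated molecules. One caution: in a basis of this size each partner borrows the other's basis functions once the two are close, which lowers the complex and the transition state by a few kcal/mol against the separated molecules (basis-set superposition).

That leaves the method itself. What does each one report for this saddle point? Keeping the structures of the saddle point and of the minima on both sides as B3LYP-D3(BJ)/def2-SVP gave them, the barrier in electronic energy above the separated molecules in the gas phase is 21.0 kcal/mol at B3LYP-D3(BJ)/def2-SVP, 32.7 kcal/mol at M06-2X/def2-TZVP, 19.2 kcal/mol at PBE0-D3(BJ)/def2-SVP, 29.2 kcal/mol at ωB97X-D/6-311+G(d,p) and 32.5 kcal/mol at ωB97M-V/def2-TZVP.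

A careful reader wants each shift taken singly, starting from the method that produced the geometries. For the first comparison, in electronic energy in the gas phase, the change from B3LYP-D3(BJ)/def2-SVP to M06-2X/def2-TZVP//B3LYP-D3(BJ)/def2-SVP raises the barrier, counted from the separated molecules, by 11.7 kcal/mol. For the second, in electronic energy in the gas phase, the change from B3LYP-D3(BJ)/def2-SVP to PBE0-D3(BJ)/def2-SVP//B3LYP-D3(BJ)/def2-SVP lowers the barrier, counted from the separated molecules, by 1.8 kcal/mol. For the third, in electronic energy in the gas phase, the change from B3LYP-D3(BJ)/def2-SVP to ωB97X-D/6-311+G(d,p)//B3LYP-D3(BJ)/def2-SVP raises the barrier, counted from the separated molecules, by 8.2 kcal/mol.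

One question remains: where does the path arrive? The step shows a -60.6 kcal/mol reaction energy between the minima at the two ends of the path, in electronic energy at B3LYP-D3(BJ)/def2-SVP in the gas phase. The path shows a -56.6 kcal/mol reaction energy between the minima at the two ends of the path, in electronic energy at ωB97M-V/def2-TZVP//B3LYP-D3(BJ)/def2-SVP in the gas phase.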